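For the step `CC(=O)[CH:2]=[N+:5]=[N-:7].CC[C:1](C)=[S:8]>>CC[C@@:1]1(C)[N:7]=[N:5][C@@H:2](C(C)=O)[S:8]1`, which bonds change between the labelled atoms, and where does its barrier stand between two kinds of calculation and among the steps of its class?

In `CC(=O)[CH:2]=[N+:5]=[N-:7]`, C2 bears one hydrogen and an acetyl group and is double-bonded to N5, which carries a formal positive charge; the terminal nitrogen N7 carries a formal negative charge. In `CC[C:1](C)=[S:8]`, the thiocarbonyl carbon C1 bears a methyl group and an ethyl group and is double-bonded to S8. As drawn, from left to right, this step is a 1,3-dipolar cycloaddition of a diazo compound to a thiocarbonyl group. Two bonds form: C2-S8 joins the diazo carbon to the sulfur, and N7-C1 joins the terminal nitrogen to the thiocarbonyl carbon. C2-N5 drops to a single bond, and S8-C1 drops to a single bond. In `CC[C@@:1]1(C)[N:7]=[N:5][C@@H:2](C(C)=O)[S:8]1` the formal charges on N5 and N7 are gone, and the new ring carries the methyl and ethyl groups on C1 and the hydrogen and acetyl group on C2.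

Gas phase, electronic energies, barriers from the separated molecules; the geometries come from B3LYP-D3(BJ)/def2-SVP. Between B3LYP-D3(BJ)/def2-SVP and ωB97M-V/def2-TZVP this step's barrier moves by +5.0 kcal/mol: from 5.1 kcal/mol to 10.1 kcal/mol. In its class, 41 steps computed alike, the same change comes to +4.2 kcal/mol in the median and to between +3.2 kcal/mol and +5.0 kcal/mol in eight of ten: this step lies at the upper edge of that span. For a next step computed alike expect the barrier at ωB97M-V/def2-TZVP within 1.0 kcal/mol of its barrier at B3LYP-D3(BJ)/def2-SVP plus the class's median: it held in eight of ten or more of these steps. With nothing added this step's barriers at B3LYP-D3(BJ)/def2-SVP and at ωB97M-V/def2-TZVP lie 5.0 kcal/mol apart; adding the median gives 9.3 kcal/mol and leaves 0.8 kcal/mol: within the allowance. This step is itself among the 41 steps counted.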